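`C[Si:2]Cl.Fc1cccc([SiH3:9])c1`

Student: how high is the barrier of this step, and how much does that number differ from one level of theory to another?

Tutor: Begin with the bonds. Two have to form, Si2-Si9 and Si2-H9, and one has to break, Si9-H9, in the reaction drawn as `C[Si:2]Cl.Fc1cccc([SiH3:9])c1>>C[Si@H:2](Cl)[SiH2:9]c1cccc(F)c1`. As drawn, from left to right, this step is an insertion of a silylene into the Si-H bond of a hydrosilane. The silylene in this step bears a chlorine atom on its silicon.

Now read the two molecules. In `C[Si:2]Cl`, Si2 carries a methyl group beside its chlorine, and those are its only two substituents. In `Fc1cccc([SiH3:9])c1`, Si9 carries three hydrogens, one of them H9, and it is attached to a benzene ring that has a fluorine in the meta position. In the product, Si2 has four substituents: the methyl group, the chlorine, the former H9 and Si9. Si9 keeps the ring and its two remaining hydrogens.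

The path of this step was found at one level. The saddle point and the minima on both sides were optimised at B3LYP-D3(BJ)/def2-SVP, and three other levels were then applied as single points to those same structures: PBE0-D3(BJ)/def2-SVP, M06-2X/6-311+G(d,p) and ωB97X-D/6-311+G(d,p). That leaves you with two questions. How high is the barrier at each level? And by how much does each single point differ from the level of the geometry?

Before any figure, one convention: unless something else is named, an energy here is an electronic energy at B3LYP-D3(BJ)/def2-SVP in the gas phase and a barrier is counted from the complex of the two partners. The computed starting figure for the step is a 14.0 kcal/mol barrier in electronic energy above the complex of the two partners at B3LYP-D3(BJ)/def2-SVP in the gas phase. The first single point shares its basis set with the level of the geometry, and there the calculation gives an 8.4 kcal/mol barrier in electronic energy above the complex of the two partners at PBE0-D3(BJ)/def2-SVP//B3LYP-D3(BJ)/def2-SVP in the gas phase. The other two single points share a basis set of their own. The next one yields a 12.0 kcal/mol barrier in electronic energy above the complex of the two partners at M06-2X/6-311+G(d,p)//B3LYP-D3(BJ)/def2-SVP in the gas phase. The remaining one comes out with a 10.4 kcal/mol barrier in electronic energy above the complex of the two partners at ωB97X-D/6-311+G(d,p)//B3LYP-D3(BJ)/def2-SVP in the gas phase.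

What about the whole step, from one end of the path to the other, where `C[Si@H](Cl)[SiH2]c1cccc(F)c1` stands? For the geometry's level, the computed figure is a reaction energy that comes to -35.6 kcal/mol in electronic energy between the minima at the two ends of the path at B3LYP-D3(BJ)/def2-SVP in the gas phase. The single point in the same basis set has a reaction energy that comes to -40.5 kcal/mol in electronic energy between the minima at the two ends of the path at PBE0-D3(BJ)/def2-SVP//B3LYP-D3(BJ)/def2-SVP in the gas phase. The next one yields a reaction energy that comes to -36.7 kcal/mol in electronic energy between the minima at the two ends of the path at M06-2X/6-311+G(d,p)//B3LYP-D3(BJ)/def2-SVP in the gas phase. The remaining one comes out with a reaction energy that comes to -40.7 kcal/mol in electronic energy between the minima at the two ends of the path at ωB97X-D/6-311+G(d,p)//B3LYP-D3(BJ)/def2-SVP in the gas phase.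

That brings us to your second question, and we return to the barrier, taking the single points in the same order. For the first of them, in electronic energy in the gas phase, the change from B3LYP-D3(BJ)/def2-SVP to PBE0-D3(BJ)/def2-SVP//B3LYP-D3(BJ)/def2-SVP lowers the barrier, counted from the complex of the two partners, by 5.6 kcal/mol. For the next, in electronic energy in the gas phase, the change from B3LYP-D3(BJ)/def2-SVP to M06-2X/6-311+G(d,p)//B3LYP-D3(BJ)/def2-SVP lowers the barrier, counted from the complex of the two partners, by 2.0 kcal/mol. And for the last of the three, in electronic energy in the gas phase, the change from B3LYP-D3(BJ)/def2-SVP to ωB97X-D/6-311+G(d,p)//B3LYP-D3(BJ)/def2-SVP lowers the barrier, counted from the complex of the two partners, by 3.6 kcal/mol.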